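`CC(C)(C)[CH:5]=[N+:7]=[N-:3].FC(F)[C:8]#[CH:1]>>CC(C)(C)[C@H:5]1[N:7]=[N:3][CH:1]=[C:8]1C(F)F`

`CC(C)(C)[CH:5]=[N+:7]=[N-:3].N#CC[C:8]#[CH:1]>>CC(C)(C)[C@@H:5]1[N:7]=[N:3][CH:1]=[C:8]1CC#N`

Taken from left to right as drawn, the one reaction is a 1,3-dipolar cycloaddition of a diazo compound to an alkyne and so is the other.

The single change between the two reactions is the group on C8: a difluoromethyl group in the difluoromethyl member, a cyanomethyl group in the cyanomethyl member. In each member the left-hand side holds two molecules: the diazo compound, with C5 joined through N7 to the terminal N3 and formal charges on N7 and N3, and a terminal alkyne with the triple bond C8-C1. The right-hand side holds one molecule, a ring of five atoms: C5, N7, N3, C1 and C8. Two bonds stand there that the left-hand side lacks, C5-C8 and N3-C1. No connection between atoms is gone. C5-N7, double on the left, is single on the right; C8-C1, triple on the left, is double on the right; the formal charges are absent on the right. The changed group stands on C8 on both sides, directly on an atom whose bonds change: an atom of the triple bond on the left, the ring atom bonded to C5 and C1 on the right. In the cyanomethyl member the cyano group lies further off, with a methylene carbon between it and C8; in the difluoromethyl member the two fluorines sit on the carbon bonded to C8.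

A reaction energy is, for both members, the difference between the separate, relaxed molecules of the two sides, left-hand side subtracted from right-hand side; two reaction energies within 1.0 kcal/mol of each other are too close to call; otherwise the more negative one is named as the lower; neither the kind of energy nor the medium changes: each number is an electronic reaction energy in the gas phase; the structures of reactants and products were optimised once, at B3LYP-D3(BJ)/def2-SVP, and both levels use them. The difluoromethyl member has a reaction energy of -57.6 kcal/mol at M06-2X/def2-TZVP, the cyanomethyl member one of -55.2 kcal/mol; the difference comes to 2.4 kcal/mol, and the lower value belongs to the difluoromethyl member. Taken at ωB97M-V/def2-TZVP, the reaction energy is -62.2 kcal/mol in the difluoromethyl member's case and -60.0 kcal/mol in the cyanomethyl member's: a difference of 2.2 kcal/mol, and the difluoromethyl member lies lower. Run the cyanomethyl member's reaction forwards and the difluoromethyl member's backwards, on paper: the energy of that exchange is the cyanomethyl member's reaction energy less the difluoromethyl member's. The step from M06-2X/def2-TZVP to ωB97M-V/def2-TZVP changes the reaction energy of the difluoromethyl member by -4.6 kcal/mol and that of the cyanomethyl member by -4.8 kcal/mol; that takes the difference from +2.4 kcal/mol to +2.2 kcal/mol: a change of 0.2 kcal/mol. Within the class (329 counted pairs from 315 reactions), the median shift of a reaction energy is 5.1 kcal/mol in size, the median change of a difference 0.4 kcal/mol; eight in ten differences change by 0.7 kcal/mol or less; 261 pairs can be ranked at M06-2X/def2-TZVP, and at ωB97M-V/def2-TZVP the ranking is unchanged in 254, reversed in none and lost, as too close, in 7; that count includes this pair. Given a further pair from this class, estimate the difference at ωB97M-V/def2-TZVP by the one at M06-2X/def2-TZVP; eight times out of ten the two lie within 0.7 kcal/mol; of the 261 ranked pairs the ranking survives in 254; the 0.4 kcal/mol of a difference compares with 5.1 kcal/mol for a reaction energy on its own: at least double; what is measured is the change of level, not the error of either level. Carried over unchanged, this pair's difference would be off by 0.2 kcal/mol, within the 0.7 kcal/mol allowed; the ranking is the same both times: the difluoromethyl member lies lower at M06-2X/def2-TZVP and at ωB97M-V/def2-TZVP.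

How often such an estimate holds was counted on some computed cases of the class; for further cases it may hold less often.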